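How high is the barrier of `C[CH:2]=[N+:8]=[N-:4].C/[CH:1]=[CH:7]/C1CCC1>>C[C@@H:2]1[N:8]=[N:4][C@@H:7](C2CCC2)[C@@H:1]1C`, and how does that height depend on the kind of energy and the level of theory quoted?

The diazo compound `C[CH:2]=[N+:8]=[N-:4]` bears a methyl group on its carbon end C2, and its terminal nitrogen N4 carries no substituent. The alkene `C/[CH:1]=[CH:7]/C1CCC1` bears a methyl group on C1 and a cyclobutyl group on C7. C2-C1 and N4-C7 form and close a ring of five atoms: C2, N8, N4, C7 and C1. C1-C7 drops to a single bond, and so does C2-N8, giving `C[C@@H]1[C@H](C)N=N[C@H]1C1CCC1`.

The step drawn here, read from left to right, is a 1,3-dipolar cycloaddition of a diazo compound to an alkene.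

The barrier should reflect the cost of bending two unactivated partners toward each other. It should also include the lost conjugation in the dipole as C2 pyramidalizes. The forecaster judged that no group on either partner would bring strong electronic acceleration. The substituted pair was expected to have a barrier above that of the parent unsubstituted pair. The forecaster reasoned that two sigma bonds would replace two pi bonds, and it expected a strongly exothermic step. Alkyl groups on the ring should trim that exothermicity slightly.

The setting, unless another is named: electronic energy, ωB97M-V/def2-TZVP//B3LYP-D3(BJ)/def2-SVP, the gas phase, with a barrier measured from the separated molecules.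

The calculation arrives at a barrier that comes to 16.6 kcal/mol in electronic energy above the separated molecules at ωB97M-V/def2-TZVP//B3LYP-D3(BJ)/def2-SVP in the gas phase. As for the height of this climb, the blind forecast of 18.0 kcal/mol for the barrier in electronic energy above the separated molecules at ωB97M-V/def2-TZVP//B3LYP-D3(BJ)/def2-SVP in the gas phase proved 1.4 kcal/mol too high, which counts as a hit.

Zero-point energy is the vibrational energy that a molecule retains even in its lowest state. With that term included, the step has a barrier that comes to 18.2 kcal/mol in electronic energy with zero-point energy above the separated molecules at ωB97M-V/def2-TZVP//B3LYP-D3(BJ)/def2-SVP in the gas phase. Enthalpy comes next, with a barrier that comes to 17.3 kcal/mol in enthalpy above the separated molecules at ωB97M-V/def2-TZVP//B3LYP-D3(BJ)/def2-SVP in the gas phase. Passing to free energy, the step shows a barrier that comes to 31.3 kcal/mol in free energy (harmonic, 1 atm) above the separated molecules at ωB97M-V/def2-TZVP//B3LYP-D3(BJ)/def2-SVP in the gas phase. The other standard state gives a barrier that comes to 29.4 kcal/mol in free energy (harmonic, 1 M) above the separated molecules at ωB97M-V/def2-TZVP//B3LYP-D3(BJ)/def2-SVP in the gas phase. The treatment of low modes yields a barrier that comes to 31.7 kcal/mol in free energy (low modes after Grimme, 1 atm) above the separated molecules at ωB97M-V/def2-TZVP//B3LYP-D3(BJ)/def2-SVP in the gas phase. Its counterpart at the other standard state is a barrier that comes to 29.8 kcal/mol in free energy (low modes after Grimme, 1 M) above the separated molecules at ωB97M-V/def2-TZVP//B3LYP-D3(BJ)/def2-SVP in the gas phase.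

Now the level of theory, with the geometries left untouched. The barrier in electronic energy above the separated molecules in the gas phase, always with the saddle point and the minima on both sides as optimised at B3LYP-D3(BJ)/def2-SVP, comes to 12.9 kcal/mol at B3LYP-D3(BJ)/def2-SVP, 15.5 kcal/mol at B3LYP-D3(BJ)/def2-TZVP, 18.1 kcal/mol at M06-2X/def2-TZVP, 15.9 kcal/mol at ωB97X-D/def2-SVP and 16.6 kcal/mol at ωB97M-V/def2-TZVP. One comparison keeps the functional and swaps the basis set: with B3LYP-D3(BJ)/def2-SVP as the reference, B3LYP-D3(BJ)/def2-TZVP//B3LYP-D3(BJ)/def2-SVP gives a barrier, counted from the separated molecules, that is 2.6 kcal/mol higher, in electronic energy in the gas phase. Another keeps the basis set and swaps the functional: with B3LYP-D3(BJ)/def2-SVP as the reference, ωB97X-D/def2-SVP//B3LYP-D3(BJ)/def2-SVP gives a barrier, counted from the separated molecules, that is 3.0 kcal/mol higher, in electronic energy in the gas phase. A third swaps both: with B3LYP-D3(BJ)/def2-SVP as the reference, M06-2X/def2-TZVP//B3LYP-D3(BJ)/def2-SVP gives a barrier, counted from the separated molecules, that is 5.2 kcal/mol higher, in electronic energy in the gas phase.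

The step ends at a reaction energy that comes to -37.2 kcal/mol in electronic energy between the minima at the two ends of the path at ωB97M-V/def2-TZVP//B3LYP-D3(BJ)/def2-SVP in the gas phase. The geometry's own method has a reaction energy that comes to -29.4 kcal/mol in electronic energy between the minima at the two ends of the path at B3LYP-D3(BJ)/def2-SVP in the gas phase. The separated species show a reaction energy that comes to -40.5 kcal/mol in electronic energy between the separate, relaxed molecules of the two sides at ωB97M-V/def2-TZVP//B3LYP-D3(BJ)/def2-SVP in the gas phase. The blind forecast of -33.0 kcal/mol for the reaction energy in electronic energy between the separate, relaxed molecules of the two sides at ωB97M-V/def2-TZVP//B3LYP-D3(BJ)/def2-SVP in the gas phase proved 7.5 kcal/mol too high.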